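In the reaction `O=[C:9]1[O:4][CH2:8][C@H:7]1C(F)(F)F>>O=[C:9]=[O:4].FC(F)(F)[CH:7]=[CH2:8]`, what becomes of the ring bonds C7-C9 and C8-O4, what becomes of C7-C8 and O4-C9, and how high is the barrier of the step? The step drawn here, read from left to right, is a loss of carbon dioxide from a beta-lactone ([2+2] cycloreversion to an alkene).

Two bonds have to be broken, C7-C9 and C8-O4, and both belong to the ring of the reactant. No bond forms between atoms that are unbonded in the reactant. The reactant, `O=[C:9]1[O:4][CH2:8][C@H:7]1C(F)(F)F`, is a four-membered ring that runs C9, O4, C8, C7 and back to C9. C9 is the carbonyl carbon: it carries an exocyclic oxygen by a double bond and has single bonds to O4 and C7. O4 is the ring oxygen, singly bonded to C9 and to C8. C8 is a methylene carbon with two hydrogens and no other substituent. C7 carries one hydrogen and the trifluoromethyl group, and it is a stereocentre as drawn. The three fluorine atoms keep their bonds throughout the step.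

Cutting C7-C9 and C8-O4 divides the ring into two pieces, one holding C9 and O4, the other holding C7 and C8. O4-C9 rises to a double bond, and C9 now bears two doubly bonded oxygens in carbon dioxide, `O=[C:9]=[O:4]`. C7-C8 rises to a double bond in the alkene `FC(F)(F)[CH:7]=[CH2:8]`, where C8 is a terminal methylene end and C7 bears its hydrogen and the trifluoromethyl group, with the stereocentre gone.

Both barriers are electronic energies in the gas phase, counted from the reactant at its lowest located minimum, on geometries from B3LYP-D3(BJ)/def2-SVP. This step's barrier reads 39.9 kcal/mol at B3LYP-D3(BJ)/def2-SVP and 36.9 kcal/mol at B3LYP-D3(BJ)/def2-TZVP, a move by -3.0 kcal/mol. Among the 166 steps of its class computed alike the median move is -3.1 kcal/mol; between -3.9 kcal/mol and -2.3 kcal/mol lie eight of ten: this step lies inside that span. A next step of this class computed alike: its barrier at B3LYP-D3(BJ)/def2-SVP plus the class's median, give or take 0.8 kcal/mol, is what to expect at B3LYP-D3(BJ)/def2-TZVP: it held in eight of ten or more of these steps. For this step the sum is 36.8 kcal/mol and the barrier at B3LYP-D3(BJ)/def2-TZVP 36.9 kcal/mol: 0.1 kcal/mol apart, within the allowance.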